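Notes to self on a matched pair, read from the drawings before any number. The hydrogen member is `[CH3:5][NH:8][CH2:3][C:7]#[N:1]`, the cyano member is `N#C[CH:3]([C:7]#[N:1])[NH:8][CH3:5]`. In both, N8 carries a methyl group, whose carbon is C5 and one of whose hydrogens is H5. On its other side N8 is bonded to C3, and C3 carries the nitrile C7, N1. The reacting atoms H5, C5, N8, C3, C7 and N1 make a ring of six atoms at the transition state. N1-H5 forms. C5-H5 breaks, and N8-C3 breaks. On the product side the drawings show C5 doubly bonded to N8 in `C=N`, next to `C=C=N` or `N#CC=C=N`.

The one change is the group on C3: a hydrogen in one member, a second cyano group in the other. C3 is itself an atom that gives up a bond, N8-C3, and it is the neighbour of C7.

What would one say from the structures alone? The forecaster reasoned that C3 takes on partial negative charge at the transition state, and that a cyano group on C3 would spread that charge out and conjugate with the developing cumulated double bonds. It also thought that the cyano-bearing product should be the more stable of the two products, and that the transition state would share part of that stabilisation. In the reactant the forecaster expected the extra cyano group to pull density from N8 and to weaken the bond that has to break. It therefore expected the cyano member to have the lower barrier, with a clear gap between the two.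

Convention for the energies: unless something else is named, an energy here is an electronic energy at ωB97X-D3/def2-TZVP in the gas phase, and a barrier is counted from the reactant as the data set optimised it. The energies at ωB97X-D3/def2-TZVP are those of the data set of Grambow, Pattanaik and Green; the set checked for each saddle point that the motion of the imaginary mode fits the bonds that change and reports no path followed down from any of them; bond orders, charges and any energy named at B3LYP-D3(BJ)/def2-SVP are ours, on the data set's geometries. On which member has which barrier, the blind forecast that the cyano member would have the lower barrier holds: the barrier in electronic energy at ωB97X-D3/def2-TZVP in the gas phase (above the reactant as the data set optimised it) for the hydrogen member, 71.2 kcal/mol, is higher than that for the cyano member, 64.9 kcal/mol. For the size of the difference, the blind forecast of 3.0 kcal/mol for the gap by which the cyano member would lie below the other, both barriers taken in electronic energy at ωB97X-D3/def2-TZVP in the gas phase (above the reactant as the data set optimised it), came out 3.3 kcal/mol too small. Stated directly for the pair, the barrier in electronic energy at ωB97X-D3/def2-TZVP in the gas phase (above the reactant as the data set optimised it) of the cyano member lies 6.3 kcal/mol below that of the hydrogen member.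

Now the two saddle points side by side. A word on terms: by bond order is meant the Wiberg bond order in the IAO basis, by charge the IAO charge, at B3LYP-D3(BJ)/def2-SVP on the data set's geometries. For the three forming and breaking bonds as a group, the mean share of their change in bond order that the three forming and breaking bonds have made at the transition state of the hydrogen member, 62%, is larger than that at the transition state of the cyano member, 56%. In the hydrogen member, the transition state of the hydrogen member is late, and C5-H5 and N8-C3 are about equally far along at the transition state of the hydrogen member. In the cyano member, the transition state of the cyano member is central.

Next, where each step comes out in energy: the reaction energy in electronic energy at ωB97X-D3/def2-TZVP in the gas phase (between the two sides as the data set optimised them) for the hydrogen member, 33.5 kcal/mol, is higher than that for the cyano member, 25.9 kcal/mol.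

Then the charges on the reacting atoms. The changed group stands on C3, and there the charge on C3 at the transition state of the cyano member, -0.19 e, is more positive than that at the transition state of the hydrogen member, -0.29 e. What stays put between the members: the two members are about the same in the charge on H5, the charge on C5, the charge on N8 and the synchronicity, all at the transition state. That leaves N1, the atom that receives H5. Which charge on N1 goes with the lower barrier in this pair?

In this pair the lower barrier in electronic energy at ωB97X-D3/def2-TZVP in the gas phase goes with the less negative charge on N1 at the transition state.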